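Notes to self on this step, written so I can rebuild it from the drawing alone.

Start at the reactant end, with the ring as drawn: `F[C@H:1]1[CH:5]=[CH:9][O:4]1>>F/[CH:1]=[CH:5]\[CH:9]=[O:4]`. The reactant is a four-membered ring with one double bond in it. Going round: C1, then C5, then C9, then O4, and back to C1. C1 carries the fluorine and one hydrogen, and it is the one saturated ring carbon. C5 and C9 share the double bond, and O4 bridges C9 and C1.

On the right-hand side the ring is gone. The atoms now make an open chain in the order C1, C5, C9, O4. The fluorine is still on C1, and O4 is now a carbonyl oxygen at the end of the chain. Fluorine and C9 stand on the same side of the C1-C5 double bond.

The step drawn here, read from left to right, is a four-electron ring opening of a 2H-oxete.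

Reading the bonds off the drawing: O4-C1 breaks, and it is the one bond that does. No new connection between atoms appears. C5-C1 rises to a double bond. O4-C9 rises to a double bond. C9-C5 drops to a single bond. So all three bonds that remain in the chain change their order as well.

What is open? How high is the climb from this ring to the transition state? Where on the path does that transition state lie? At what point of the stretch is the breaking bond at the middle of its change? And where do the two ends of the path stand relative to each other?

Two conventions for these notes. First, by bond order is meant the Wiberg bond order in the IAO basis, by charge the IAO charge. Second, unless something else is named, an energy here is an electronic energy at B3LYP-D3(BJ)/def2-SVP in the gas phase, and a barrier is counted from the minimum at the reactant end of the path.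

The bond to watch is O4-C1. Take a point near the start of the stretch, and look at its length and order there. In the calculation, at 2% of the stretch of the path in which the bonds change the electronic energy at B3LYP-D3(BJ)/def2-SVP in the gas phase is 3.1 kcal/mol above the minimum at the reactant end of the path, with O4-C1 at 1.56 Å (bond order 0.84).

Next, look for the top of the climb. The transition state lies at 63% of the stretch of the path in which the bonds change, and judged by how far the bond changes have come, the transition state is central. Now back to the carbon-oxygen bond that opens the ring: O4-C1 is half changed at 60% of the stretch of the path in which the bonds change.

How high is that top? The climb comes out as a barrier of 29.7 kcal/mol in electronic energy above the minimum at the reactant end of the path at B3LYP-D3(BJ)/def2-SVP in the gas phase. A second level of theory on the same geometry gives a barrier of 33.5 kcal/mol in electronic energy above the minimum at the reactant end of the path at ωB97M-V/def2-TZVP//B3LYP-D3(BJ)/def2-SVP in the gas phase.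

Past the saddle point, look again at the gap between O4 and C1, and at the energy that goes with it. At 96% of the stretch of the path in which the bonds change the electronic energy at B3LYP-D3(BJ)/def2-SVP in the gas phase is 15.9 kcal/mol above the minimum at the reactant end of the path, with O4-C1 at 2.28 Å (bond order 0.13). At 96% of that stretch the path is not yet at its end: the energy there lies 39.9 kcal/mol above the minimum at the product end of the path. The whole step has a reaction energy in electronic energy between the minima at the two ends of the path at B3LYP-D3(BJ)/def2-SVP in the gas phase that comes to -24.0 kcal/mol.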